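What do these two molecules do to each other, bond by bond, and what can I take from the barrier of this step?

Start with the groups on the atoms that react. In `CC[C:4]#[N+:6][N-:1]C` an ethyl group sits on C4 and a methyl group on N1, the two ends of a chain of three atoms with the formal positive charge on N6 at its centre and the formal negative charge on N1. In `CCO[C:7](C)=[CH2:3]` C7 carries a methyl group and an ethoxy group, while C3 is the methylene end of the double bond. The product as drawn is `CCO[C@:7]1(C)[N:1](C)[N:6]=[C:4](CC)[CH2:3]1`. As drawn, from left to right, this step is a 1,3-dipolar cycloaddition of a nitrile imine to an alkene.

Two bonds form: C4-C3 joins the carbon with the ethyl group to the methylene end, and N1-C7 joins the methylated nitrogen to the carbon with the ethoxy group. C4-N6 drops from a triple to a double bond, and C3-C7 drops to a single bond. The drawn product carries no formal charges. Its five-membered ring runs through C7, N1, N6, C4 and C3, and C7 is a stereocentre, drawn in one configuration.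

A solvent model enters by single points alone, on the geometries optimised in the gas phase; barriers are heights above the separated molecules; every barrier here is an electronic energy at B3LYP-D3(BJ)/def2-SVP. For this step the calculation gives a barrier of 3.9 kcal/mol in the gas phase and of 6.1 kcal/mol in a conductor-like polarizable continuum model of acetonitrile: the change of medium shifts the barrier by +2.2 kcal/mol. In the class as counted, 217 steps, this change of medium moves the barrier by +2.2 kcal/mol in the median; +1.4 kcal/mol to +3.0 kcal/mol covers eight of ten steps; this step belongs to those counted and lies within that span. When a further step of the class is taken up, the barrier in the gas phase plus 2.2 kcal/mol serves as the estimate of the one in the conductor-like model of acetonitrile, the margin being 0.8 kcal/mol, the span's greatest distance from the median; such a margin leaves the continuum model's own error aside. For the step at hand, 3.9 kcal/mol plus 2.2 kcal/mol gives 6.1 kcal/mol, the very value computed in the conductor-like model of acetonitrile, to the tenth; had nothing been added, 2.2 kcal/mol would lie between the two.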